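Which bonds have to be made and broken in `Fc1ccc([C@@H:5]([CH:6]=[CH2:7])[O:9][C:8](C(F)(F)F)=[NH:1])cc1>>Fc1ccc(/[CH:5]=[CH:6]\[CH2:7][NH:1][C:8](C(F)(F)F)=[O:9])cc1`, and what barrier does the calculation give for this step?

N1-C7 is the bond to make and O9-C5 is the bond to break. As drawn, from left to right, this step is a [3,3]-sigmatropic rearrangement of an allylic imidate to an amide (the Overman type).

Let us take the reactant atom by atom. C5 is a stereocentre, and it carries one hydrogen, a phenyl ring with fluorine para to C5, the vinyl group made of C6 and C7, and O9. C7 is the methylene end of that vinyl group. O9 links C5 to C8. C8 carries a trifluoromethyl group and a double bond to N1, and N1 carries one hydrogen.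

Now follow the chain from N1 through C8, O9, C5 and C6 to C7. N1 and C7, its two ends, are the atoms of the new bond. The bond to break lies in the middle of the chain, between O9 and C5. The two double bonds of the reactant, N1-C8 and C6-C7, lie on either side of it. At the saddle point the six reacting atoms form a ring with the shape of a chair.

Four further bonds change their order. N1-C8 drops to a single bond, and C8-O9 rises to a double bond. C6-C7 drops to a single bond, and C5-C6 rises to a double bond.

The product is an amide. O9 is now the carbonyl oxygen on C8, and N1 bears the new methylene carbon C7. C5 is no longer a stereocentre, and its new double bond to C6 is drawn cis, with the ring and C7 on the same side.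

Counted from the reactant at its lowest located minimum: electronic energies, gas phase, geometries from B3LYP-D3(BJ)/def2-SVP throughout. This step's barrier reads 37.1 kcal/mol at M06-2X/def2-TZVP and 35.6 kcal/mol at ωB97M-V/def2-TZVP, a move by -1.5 kcal/mol. Among the 85 steps of its class computed alike the median move is -2.1 kcal/mol; between -3.0 kcal/mol and -1.4 kcal/mol lie eight of ten: this step lies inside that span. What to allow for on a next step of this class computed alike: 0.9 kcal/mol around the barrier at M06-2X/def2-TZVP with the class's median added, as in eight of ten or more of these steps. For this step too the sum came within the allowance: 35.0 kcal/mol, 0.6 kcal/mol from its barrier at ωB97M-V/def2-TZVP.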